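A: The forecaster thought of a cycloreversion on seeing the structures, with the azo bridge leaving as dinitrogen.

B: What is drawn, atom by atom?

A: The reactant is `CN(C)[C@H]1C[C@H:1]2[CH:3]=[N:7][C@:9]1(C)[N:5]=[N:2]2`. C1 and C9 are the two bridgeheads, and three two-atom bridges join them: N2 and N5, then C3 and N7, then a methylene joined to the carbon that bears the dimethylamino group. C9 also carries a methyl group, and C1 carries a hydrogen.

B: And what must change?

A: The whole step is `CN(C)[C@H]1C[C@H:1]2[CH:3]=[N:7][C@:9]1(C)[N:5]=[N:2]2>>CN(C)[C@H]1C[CH:1]=[CH:3][N:7]=[C:9]1C.[N:2]#[N:5]`. C9-N5 and N2-C1 break. N5-N2 becomes the triple bond of dinitrogen. C9-N7 rises to a double bond, C1-C3 rises to a double bond, and C3-N7 drops to a single bond. The ring left behind is `CC1=NC=CC[C@@H]1N(C)C`, and it has six members.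

B: What did the forecaster make of the position of the transition state?

A: The forecaster reasoned that expelling dinitrogen should release a great deal of free energy. It concluded that the transition state should be early and should still look like the reactant.

B: Were the two breaking bonds treated alike?

A: The forecaster argued that they were unequal. It pictured C9 as the carbon better able to bear some positive character, with the methyl group and N7 to help it. It expected both bonds to be clearly stretched, and it expected C9-N5 to be the longer of the pair.

B: And the barrier?

A: The forecaster weighed opposing pulls. It reasoned that ordinary single bonds must be paid for, and it reasoned that dinitrogen should be an excellent leaving fragment. It also thought the bicycle should want to open. It judged a figure for the barrier from those pulls set against each other.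

B: Now the transition state itself. What does the calculation locate?

A: The optimised structure carries a single imaginary frequency of 495i cm-1. For C9-N5 the calculation has a C9-N5 distance of 1.52 Å at the reactant end of the path and a C9-N5 distance of 1.80 Å at the transition state. The forecast of 2.12 Å for C9-N5 came out 0.32 Å too long.

B: And the other bond?

A: N2-C1 comes with an N2-C1 distance of 1.52 Å at the reactant end of the path and an N2-C1 distance of 1.84 Å at the transition state. The forecast of 2.02 Å for N2-C1 came out 0.18 Å too long. C9-N5 at the transition state, 1.80 Å, is shorter than N2-C1, 1.84 Å.

B: How far have the bonds come, then?

A: The bond orders are of Wiberg's kind, in the IAO basis and the charges are IAO charges, at B3LYP-D3(BJ)/def2-SVP. The two breaking bonds show a bond order of 0.58 for C9-N5 at the transition state and a bond order of 0.57 for N2-C1. The nitrogen unit shows a bond order of 2.33 for N5-N2. The ring atoms carry a bond order of 1.24 for C9-N7, a bond order of 1.25 for C1-C3 and a bond order of 1.58 for C3-N7. C9-N5 stands at 37% of its change in bond order, and N2-C1 stands at 39% of its change in bond order. On average the two breaking bonds stand at 38% of their change in bond order. The blind forecast that the transition state would be early holds: the transition state is early.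

B: Do the two breaking bonds go in sequence?

A: Along the path the bonds change in one stage, and along the path N2-C1 and C9-N5 change together. At the transition state, N2-C1 and C9-N5 are about equally far along. In the motion across the saddle, of the stretching of the two breaking bonds in the imaginary mode, C9-N5 makes up 41%. The same mode gives the partner its own figure: of the stretching of the two breaking bonds in the imaginary mode, N2-C1 makes up 59%.

B: That leaves the energies. How are they counted?

A: Barriers are counted from the minimum at the reactant end of the path; unless something else is named they are given in free energy (harmonic, 1 atm), in the gas phase, at B3LYP-D3(BJ)/def2-TZVP//B3LYP-D3(BJ)/def2-SVP. For the whole step there is a reaction energy of -48.3 kcal/mol in free energy (harmonic, 1 atm) between the minima at the two ends of the path at B3LYP-D3(BJ)/def2-TZVP//B3LYP-D3(BJ)/def2-SVP in the gas phase.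

B: What happens under a continuum model?

A: Going from the gas phase to the SMD (solvation model based on density) continuum model of toluene at B3LYP-D3(BJ)/def2-SVP, in electronic energy, raises the barrier, counted from the reactant at its lowest located minimum, by 1.1 kcal/mol. Going from the gas phase to the SMD (solvation model based on density) continuum model of acetonitrile at B3LYP-D3(BJ)/def2-SVP, in electronic energy, raises the barrier, counted from the reactant at its lowest located minimum, by 2.2 kcal/mol.

B: And the barrier itself, across the functionals?

A: Keeping the structures of the saddle point and of the minima on both sides as B3LYP-D3(BJ)/def2-SVP gave them, the barrier in free energy (harmonic, 1 atm) above the minimum at the reactant end of the path in the gas phase is 4.5 kcal/mol at B3LYP-D3(BJ)/def2-SVP, 7.1 kcal/mol at M06-2X/6-31G(d), 7.6 kcal/mol at ωB97M-V/def2-TZVP, 9.2 kcal/mol at ωB97X-D/def2-SVP and 3.0 kcal/mol at B3LYP-D3(BJ)/def2-TZVP. The blind forecast of 29.0 kcal/mol for the barrier in free energy (harmonic, 1 atm) above the minimum at the reactant end of the path at B3LYP-D3(BJ)/def2-TZVP//B3LYP-D3(BJ)/def2-SVP in the gas phase came out 26.0 kcal/mol too high.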